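Take two reactions exactly as they are drawn, `N[C:14](=[O:5])/[CH:11]=[CH:6]/N>>N[C:14]1=[CH:11][C@@H:6](N)[O:5]1` and `[H]/N=C(/[CH:10]=[O:9])[CH2:12][C:1](=O)[N:8]=C>>[H]/N=C1/[C@H:10]([OH:9])[N+:8](=C)[C:1]([O-])=[CH:12]1`. Of the unsaturated amide with an amino group that closes to a four-membered ring through its carbonyl oxygen, and the open-chain imine aldehyde that closes to a five-membered ring while a hydrogen moves from carbon to oxygen, which has the higher barrier in electronic energy, which in free energy, and how does the gap between them differ from the one to the other?

A sceptic counts what the drawings hold and takes nothing else on trust. The first reaction begins with a short open chain. At one end stands an amide group: C14 carries an amino group and a double bond to O5. C14 is bonded to C11, C11 is joined by a double bond to C6, and C6 carries a further amino group. Hydrogens sit on the two amino nitrogens, on C11 and on C6, and each of them stays on the atom where it is drawn. Now for what changes. C6-O5 forms, and that is the one new bond; O5 and C6 start three bonds apart along the chain. C14-O5 drops to a single bond. C11-C6 drops to a single bond. C14-C11 rises to a double bond. Both amino groups come through untouched. The product has a four-membered ring of C14, C11, C6 and O5. The amide carbonyl is gone: C14 now holds its amino group, the ring oxygen and a double bond to C11. C6 now bears a hydrogen, an amino group, O5 and C11, and the drawing gives it a defined stereochemistry. At the transition state the reacting atoms form a ring of four atoms.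

The second reaction also begins with an open chain. An imine carbon, unlabelled in the drawing and with a hydrogen on its nitrogen, holds an aldehyde group on one side, C10 with its double bond to O9, and C12 on the other. C12 carries H12 and a further hydrogen, and it is bonded to C1. C1 is a carbonyl carbon bonded to N8, and N8 ends the chain with a double bond to a methylene end. Hydrogens sit on the imine nitrogen, on C10, on C12 and on the methylene end. What changes here? Two bonds form, C10-N8 and O9-H12, and one breaks, C12-H12. C10 and N8 start four bonds apart along the chain. C10-O9 drops to a single bond, and so does the bond between C1 and its oxygen. C12-C1 rises to a double bond. The product has a five-membered ring of C10, N8, C1, C12 and the imine carbon. C10 now bears a hydroxyl group made of O9 and the former H12, and the drawing gives it a defined stereochemistry. N8 has a formal plus charge, and the oxygen on C1 a formal minus charge. At the transition state the reacting atoms form a ring of six atoms: C10, N8, C1, C12, H12 and O9.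

The drawings have some things in common. Each starts from an open chain and ends in a ring, and in each the product holds the same atoms as the reactant. In each, a carbon-oxygen double bond at the start is a single bond at the end, and a new double bond joins two carbons of the ring. They part elsewhere: one ring has four members and holds oxygen, the other has five and holds nitrogen, and formal charges appear in the second product alone. Laid side by side, one or more of the bonds that form or break in the second reaction end at a hydrogen atom, in the first reaction none does; both start from one molecule and end as one; the two are paired because their electronic barriers lie within 5.0 kcal/mol, their heavy atoms within three, they share no molecule and are not of one class.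

All barriers here stand at ωB97M-V/def2-TZVP on geometries from B3LYP-D3(BJ)/def2-SVP in the gas phase; each barrier is counted from the minimum at the reactant end of the path. Temperature 298.15 K; zero-point and thermal terms from a frequency calculation at B3LYP-D3(BJ)/def2-SVP.

For the first reaction, in kcal/mol: 41.4 in electronic energy, 41.2 with zero-point energy, 40.3 as an enthalpy, 42.9 as a free energy (harmonic, 1 atm), 42.5 as a free energy (low modes after Grimme, 1 M).

The barrier of the second reaction, kind by kind, in kcal/mol: 45.3 (electronic energy), 42.9 (with zero-point energy), 42.2 (enthalpy), 44.6 (free energy, harmonic, 1 atm), 43.9 (free energy, low modes after Grimme, 1 M).

A move of the standard state from 1 atm to 1 M changes neither free-energy barrier: one species goes in and one saddle point comes out in each reaction. Apart from the standard state, the last step moves the first reaction's barrier by -0.4 and the second's by -0.7 kcal/mol: the low modes' treatment after Grimme.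

The second reaction's barrier is the higher in both: by 3.9 kcal/mol in electronic energy and by 1.4 kcal/mol in free energy (low modes after Grimme, 1 M), a gap narrower by 2.5 kcal/mol. Zero-point energy gives +2.2, the step to enthalpy -0.2, the step to free energy +0.2 and the last step +0.3 kcal/mol to the first reaction's barrier less the second's; a plus raises the first reaction's barrier against the second's. The largest of the four parts is that of zero-point energy; in 74 of every 100 pairs of this kind (a hydrogen at the changing bonds in one reaction alone; both from one molecule to one) chosen as this one is, computed alike, in which one step leads at all, the same step leads. Zero-point energy shifts the second reaction's barrier by -2.4 and the first reaction's by -0.2 kcal/mol; the lower of the two steps is the second reaction's.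

In the second reaction as drawn, C12-H12 breaks at the carbon that stands between C1 and the imine carbon. Before anything changes the first reaction has six bonds to hydrogen as drawn, the second six. Above 2,500 cm-1 the first reaction has six modes in the reactant and six at the saddle point, the second six and five; in both the first count equals the number of bonds to hydrogen atoms; the second reaction has one such mode fewer at its saddle point and one bond to hydrogen that breaks, C12-H12; the first reaction has none fewer and none that breaks. Of the two zero-point steps the modes above 2,500 cm-1 give -0.2 in the first reaction and -3.9 kcal/mol in the second, the lower in the second reaction; all other modes together give 0.0 in the first and +1.5 kcal/mol in the second. The zero-point step is the lower where a hydrogen is among the atoms whose bonds form or break, as in 79 of 100 pairs of this kind; here every pair of the kind is counted, whichever step leads, and only the two zero-point steps are compared. In the second reaction one stretch of a bond to hydrogen, a mode above 2,500 cm-1, is there in the reactant and not at the saddle point: that of the bond that breaks; its zero-point energy comes off the barrier; the modes above 2,500 cm-1 put 3.7 kcal/mol between the two zero-point steps, and all other modes together close 1.5 kcal/mol of that gap again.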